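What sits on the atoms that react? In the ketene `O=[C:3]=[CH:9]F`, C9 carries a fluorine and a hydrogen, and its neighbour C3 carries the oxygen. In `C[C:8]1=[CH:2]C1`, a three-membered ring with one double bond, C8 carries a methyl group and C2 a hydrogen; a methylene carbon is bonded to both.

Where does the drawing end? It ends at `C[C@:8]12C[C@H:2]1[C@H:9](F)[C:3]2=O`.

As drawn, from left to right, this step is a [2+2] cycloaddition of a ketene with an alkene to a cyclobutanone.

Which bonds change? Two bonds form, C9-C2 and C3-C8, each joining a ketene carbon to a ring carbon. C9-C3 drops to a single bond, and C8-C2 drops to a single bond.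

What is new in the product? A four-membered ring of C3, C9, C2 and C8 now shares C8-C2 with the three-membered ring, and C8 bears four carbons.

Barriers from the separated molecules, in electronic energy, in the gas phase, on geometries optimised at B3LYP-D3(BJ)/def2-SVP.

-5.7 kcal/mol: by so much this step's barrier moves from B3LYP/def2-SVP, 8.6 kcal/mol, to B3LYP-D3(BJ)/def2-SVP, 2.9 kcal/mol. Among the 76 steps of its class computed alike the median move is -6.1 kcal/mol; between -7.0 kcal/mol and -5.2 kcal/mol lie eight of ten: this step lies inside that span. Take the barrier at B3LYP/def2-SVP of a next step computed alike and add the median of its class; the barrier at B3LYP-D3(BJ)/def2-SVP should lie within 0.9 kcal/mol of that: of the steps counted, eight of ten or more bear that out. If nothing is added, this step's barrier at B3LYP/def2-SVP is 5.7 kcal/mol off the one at B3LYP-D3(BJ)/def2-SVP; with the median added the sum reads 2.5 kcal/mol and misses by 0.4 kcal/mol: within the allowance. This step belongs to the 76 steps counted.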